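What sits on the reacting atoms? The smaller molecule, `Br[C:4]#[N+:8][O-:3]`, is a linear chain: bromine on C4, then N8, then O3, with a formal positive charge on N8 and a negative one on O3. The other partner, `CC/[CH:1]=[CH:5]/C`, has its double bond between C1 and C5. C1 bears an ethyl group and a hydrogen, C5 a methyl group and a hydrogen, and the two alkyl groups stand trans across the double bond.

Which bonds can form? The two ends of the chain, C4 and O3, can each reach either alkene carbon, and that gives a fork. Path 2 is `Br[C:4]#[N+:8][O-:3].CC/[CH:1]=[CH:5]/C>>CC[C@H:1]1[C:4](Br)=[N:8][O:3][C@@H:5]1C`: C4-C1 forms and O3-C5 forms. Path 1 is `Br[C:4]#[N+:8][O-:3].CC/[CH:1]=[CH:5]/C>>CC[C@H:1]1[O:3][N:8]=[C:4](Br)[C@@H:5]1C`: C4-C5 forms and O3-C1 forms. Two bonds form on each path, and in both C1-C5 drops to a single bond. C4-N8, drawn triple at the start, is drawn double in both products. The products `CC[C@H:1]1[C:4](Br)=[N:8][O:3][C@@H:5]1C` and `CC[C@H:1]1[O:3][N:8]=[C:4](Br)[C@@H:5]1C` are each a five-membered ring of C4, N8, O3, C1 and C5. In the first, the ethyl-bearing carbon is joined to the bromine-bearing carbon and the methyl-bearing carbon to oxygen. In the second, these places are swapped.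

What should separate the two paths? From the structures one would expect the two alkene carbons to be nearly identical electronically. The forecaster reasoned that methyl and ethyl would differ too little as donors to polarise the double bond. The forecaster argued that any preference would then have to come from the room each group leaves, with C4 and its bromine as the larger end of the chain and O3 as the slender one. The forecaster reasoned that path 1 should leave marginally more room because C4 would meet the methyl-bearing carbon there. The forecaster thought that the ethyl group could rotate away and that the penalty would be small. The forecaster expected that the two barriers would be very close, with path 1 slightly lower. The forecaster judged that such a gap would count as the same.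

Energies are given in electronic energy at ωB97M-V/def2-TZVP//B3LYP-D3(BJ)/def2-SVP in the gas phase and a barrier is counted from the separated molecules, unless something else is named. As for the two barriers, the blind forecast that the two barriers would come out about the same holds: the barrier in electronic energy above the separated molecules at ωB97M-V/def2-TZVP//B3LYP-D3(BJ)/def2-SVP in the gas phase on path 2, 10.4 kcal/mol, and that on path 1, 10.7 kcal/mol, are about the same.

How wide is the gap between them? Side by side, the barrier in electronic energy above the separated molecules at ωB97M-V/def2-TZVP//B3LYP-D3(BJ)/def2-SVP in the gas phase of path 1 and that of path 2 lie 0.3 kcal/mol apart, which counts as about the same. Path 2 and path 1 lie too close to name a winner.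

Where on the path do the two saddle points stand? Bond orders are Wiberg bond orders in the IAO basis and charges are IAO charges, at B3LYP-D3(BJ)/def2-SVP. The transition state is early in both paths. The two paths are about the same in the mean share of their change in bond order that the two forming bonds have made, the charge on C4, the charge on O3 and the synchronicity, all at the transition state.

What remains to compare are the alkene carbons, which swap roles between the paths. Where C4 meets C1, on path 2, the transition state has a charge of -0.14 e on C1 at the transition state of path 2 and a charge of -0.09 e on C5. Where C4 meets C5, on path 1, the optimised structure has a charge of -0.14 e on C5 at the transition state of path 1 and a charge of -0.09 e on C1.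

And the finished rings? For these, the reaction energy in electronic energy between the separate, relaxed molecules of the two sides at ωB97M-V/def2-TZVP//B3LYP-D3(BJ)/def2-SVP in the gas phase on path 2, -60.4 kcal/mol, and that on path 1, -60.1 kcal/mol, are about the same.

One more pair of barriers remains: the barrier in electronic energy above the separated molecules at B3LYP-D3(BJ)/def2-SVP in the gas phase on path 2, 5.4 kcal/mol, and that on path 1, 5.7 kcal/mol, are about the same.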